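`C/[CH:4]=[CH:3]\[CH2:2][O:7]/[CH:6]=[CH:1]/c1cccc(F)c1`

How far does the barrier of this step differ from one level of theory to the next?

Start with the ring of six atoms that the reacting atoms form at the saddle point, C1, C6, O7, C2, C3 and C4, in this reaction: `C/[CH:4]=[CH:3]\[CH2:2][O:7]/[CH:6]=[CH:1]/c1cccc(F)c1>>C[C@H:4]([CH:3]=[CH2:2])[C@H:1](c1cccc(F)c1)[CH:6]=[O:7]`. As drawn, from left to right, this step is a Claisen-type [3,3]-sigmatropic rearrangement of an allyl vinyl or allyl aryl ether, sulfide or amine. At the saddle point that ring is a boat.

Now read the structures. On the left, O7 links C2 and C6, C1 carries the fluorine-bearing benzene ring, and C4 carries the methyl group. The bond C1-C4 forms and O7-C2 breaks. C6-O7 rises to a double bond, and so does C2-C3, while C1-C6 and C3-C4 each drop to a single bond. On the right, C6 is the carbon of an aldehyde group.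

The saddle point and the minima on both sides were optimised at B3LYP-D3(BJ)/def2-SVP in the gas phase. The levels B3LYP-D3(BJ)/def2-TZVP, ωB97X-D/def2-TZVP and M06-2X/6-31G(d) are single points on those geometries. What does each of them do to the barrier, and how high is the barrier at each? Unless something else is named, an energy here is an electronic energy at B3LYP-D3(BJ)/def2-SVP in the gas phase and a barrier is counted from the reactant at its lowest located minimum.

The first level keeps the reference functional and takes a new basis set. With B3LYP-D3(BJ)/def2-SVP as the reference, B3LYP-D3(BJ)/def2-TZVP//B3LYP-D3(BJ)/def2-SVP gives a barrier, counted from the reactant at its lowest located minimum, that is 1.8 kcal/mol lower, in electronic energy in the gas phase. The next one keeps that basis set and takes a new functional. With B3LYP-D3(BJ)/def2-SVP as the reference, ωB97X-D/def2-TZVP//B3LYP-D3(BJ)/def2-SVP gives a barrier, counted from the reactant at its lowest located minimum, that is 6.3 kcal/mol higher, in electronic energy in the gas phase. The last one differs from its neighbour in both functional and basis set. With B3LYP-D3(BJ)/def2-SVP as the reference, M06-2X/6-31G(d)//B3LYP-D3(BJ)/def2-SVP gives a barrier, counted from the reactant at its lowest located minimum, that is 8.7 kcal/mol higher, in electronic energy in the gas phase.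

Now the barriers themselves, in the same order of levels. The calculation starts from a 29.5 kcal/mol barrier at B3LYP-D3(BJ)/def2-SVP in the gas phase, in electronic energy, above the reactant at its lowest located minimum. Beside it stands a 27.7 kcal/mol barrier at B3LYP-D3(BJ)/def2-TZVP//B3LYP-D3(BJ)/def2-SVP in the gas phase, in electronic energy, above the reactant at its lowest located minimum. Next comes a 35.8 kcal/mol barrier at ωB97X-D/def2-TZVP//B3LYP-D3(BJ)/def2-SVP in the gas phase, in electronic energy, above the reactant at its lowest located minimum. The fourth entry is a 38.2 kcal/mol barrier at M06-2X/6-31G(d)//B3LYP-D3(BJ)/def2-SVP in the gas phase, in electronic energy, above the reactant at its lowest located minimum.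

Where does the product lie relative to the reactant? The step has a reaction energy of -11.0 kcal/mol at B3LYP-D3(BJ)/def2-SVP in the gas phase, in electronic energy, between the reactant and the product, each at its lowest located minimum. Beside it stands a reaction energy of -11.1 kcal/mol at B3LYP-D3(BJ)/def2-TZVP//B3LYP-D3(BJ)/def2-SVP in the gas phase, in electronic energy, between the reactant and the product, each at its lowest located minimum. Next comes a reaction energy of -13.5 kcal/mol at ωB97X-D/def2-TZVP//B3LYP-D3(BJ)/def2-SVP in the gas phase, in electronic energy, between the reactant and the product, each at its lowest located minimum. The fourth entry is a reaction energy of -12.2 kcal/mol at M06-2X/6-31G(d)//B3LYP-D3(BJ)/def2-SVP in the gas phase, in electronic energy, between the reactant and the product, each at its lowest located minimum.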